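Study notes on one step, as drawn: `FC(F)(F)c1cccc([C:8]2=[CH:3][CH:1]=[CH:7][C@H:2]2[SiH3:4])c1>>FC(F)(F)c1cccc([C:8]2=[CH:2][C@H:7]([SiH3:4])[CH:1]=[CH:3]2)c1`. The central ring has five carbon atoms. On the left, C2 is the one saturated ring carbon. It carries the silyl group (Si4) and a hydrogen, and its ring neighbours are C7 and C8. C8 carries the aryl ring, which has a trifluoromethyl group in the meta position. C7 carries a hydrogen and is doubly bonded to C1. C1 is joined to C3, and C3 is doubly bonded to C8. Si4-C2 breaks and Si4-C7 forms. C2-C8 rises to a double bond and C1-C3 rises to a double bond, while C7-C1 drops to a single bond and C3-C8 drops to a single bond. The aryl group stays on C8.

The step drawn here, read from left to right, is a [1,5]-sigmatropic shift of a silyl group around a cyclopentadiene ring.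

From the structures one would expect a single bridged transition state, with silicon bonding partially to both C2 and C7. The forecaster argued that silicon would be large and polarizable, with a long and comparatively weak bond to carbon. It also thought that silicon could accept electron density from the diene in that bridged geometry. The forecaster concluded that the barrier would be low. The forecaster reasoned that C2 and C7 would be nearly equivalent positions, with the aryl group as the only asymmetry, and mistakenly took that group, which sits on C8 next to C2, to be remote. It inferred that reactant and product would lie close in energy, and that the transition state would be central. The forecaster expected Si4-C2 and Si4-C7 to change together in one coupled motion, so neither would precede the other. The path should then run smoothly in one stage.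

Now follow the path from the reactant end. Barriers are counted from the minimum at the reactant end of the path; unless something else is named they are given in electronic energy, in the gas phase, at B3LYP-D3(BJ)/def2-SVP. The bond orders are of Wiberg's kind, in the IAO basis and the charges are IAO charges. The atom to watch is Si4, with its bonds to C2 and C7. 25% into the stretch of the path in which the bonds change, the electronic energy at B3LYP-D3(BJ)/def2-SVP in the gas phase stands at 9.9 kcal/mol above the minimum at the reactant end of the path; Si4-C7 is 2.34 Å long (bond order 0.18), Si4-C2 is 2.00 Å long (0.68).

Where does the transition state lie? The transition state comes at 45% of the stretch of the path in which the bonds change. The blind forecast that the transition state would be central holds: the two forming and breaking bonds have made 52% of their change in bond order at the transition state, on average: by that measure (under 40% early, over 60% late) it is central; where it lies on the way, in per cent of the stretch, is another measure.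

Its height comes out as a barrier of 12.5 kcal/mol in electronic energy above the minimum at the reactant end of the path at ωB97M-V/def2-TZVP//B3LYP-D3(BJ)/def2-SVP in the gas phase. The figure on the path itself is a barrier of 14.6 kcal/mol in electronic energy above the minimum at the reactant end of the path at B3LYP-D3(BJ)/def2-SVP in the gas phase. The blind forecast of 14.0 kcal/mol for the barrier in electronic energy above the minimum at the reactant end of the path at B3LYP-D3(BJ)/def2-SVP in the gas phase came out 0.6 kcal/mol too low, which counts as a hit.

Do Si4-C2 and Si4-C7 change together or one after the other? Si4-C7 reaches half of its change at 44% of the stretch of the path in which the bonds change, and Si4-C2 reaches half of its change at 44% of that stretch. The blind forecast that the two bonds would change together along the path is left without a verdict here. On the shape of the path, the forecast that the path would run in one stage holds: the path has a single stage.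

Further along, the atoms to check are again Si4, C2 and C7. 50% into the stretch of the path in which the bonds change, the electronic energy at B3LYP-D3(BJ)/def2-SVP in the gas phase stands at 14.1 kcal/mol above the minimum at the reactant end of the path; Si4-C7 is 2.09 Å long (bond order 0.54), Si4-C2 is 2.22 Å long (0.32). The point at 50% of that stretch is not the path's end: its energy stands 12.3 kcal/mol above the minimum at the product end of the path. The step has a reaction energy in electronic energy between the minima at the two ends of the path at B3LYP-D3(BJ)/def2-SVP in the gas phase that comes to 1.8 kcal/mol.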